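Start with what can be checked, the structures at the reactant end of the path: `COC(C[CH:3]=[O+:8][BH-:9](C)C)OC>>COC(C[CH2:3][O:8][B:9](C)C)OC`. Nothing here has to be taken on trust. In `COC(C[CH:3]=[O+:8][BH-:9](C)C)OC` the carbon C3 carries one hydrogen, a methylene group and a double bond to O8. That methylene group leads on to a carbon with two methoxy groups. O8 bears a formal positive charge and is bonded to B9. B9 bears a formal negative charge and holds two methyl groups, O8 and the hydrogen H9. H9 and C3 share no bond in this drawing. As drawn, from left to right, this step is a hydride shift from boron to carbon in the Lewis adduct of a borane and a carbonyl compound.

Compare the other side of the arrow, `COC(C[CH2:3][O:8][B:9](C)C)OC`. There the former H9 is bonded to C3, and B9 holds three groups: O8 and the two methyl groups. H9-C3 forms and B9-H9 breaks, in the same step. C3-O8 drops to a single bond. The formal charges on O8 and B9 are gone. The methoxy groups and the methyl groups keep all their bonds as drawn.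

So much the drawing can say. It holds no energy and no distance, and for those a sceptic has to turn to a calculation and state its terms. Unless something else is named, an energy here is an electronic energy at B3LYP-D3(BJ)/def2-SVP in the gas phase, and a barrier is counted from the minimum at the reactant end of the path. Charges are IAO charges and bond orders are Wiberg bond orders in the IAO basis.

The atom to watch is H9. Where on the stretch does the transition state lie? The transition state lies at 19% of the stretch of the path in which the bonds change. What do H9-C3 and B9-H9 look like at that place? At 19% of the stretch of the path in which the bonds change the electronic energy at B3LYP-D3(BJ)/def2-SVP in the gas phase is 12.4 kcal/mol above the minimum at the reactant end of the path, with H9-C3 at 1.94 Å (bond order 0.10), B9-H9 at 1.26 Å (0.80). How high is the barrier, and what does a second level of theory give for it? The calculation gives a 12.4 kcal/mol barrier in electronic energy above the minimum at the reactant end of the path at B3LYP-D3(BJ)/def2-SVP in the gas phase, and beside it stands an 11.7 kcal/mol barrier in electronic energy above the minimum at the reactant end of the path at ωB97M-V/def2-TZVP//B3LYP-D3(BJ)/def2-SVP in the gas phase. How much of their change in bond order have H9-C3 and B9-H9 made at the transition state? The two forming and breaking bonds have made 13% of their change in bond order at the transition state, on average: by that measure (under 40% early, over 60% late) it is early; where it lies on the way, in per cent of the stretch, is another measure. Along the path the bonds change in one stage.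

A sceptic returns to B9-H9 and H9-C3. What is left of each further along the stretch? At 77% of the stretch of the path in which the bonds change the electronic energy at B3LYP-D3(BJ)/def2-SVP in the gas phase is 15.6 kcal/mol below the minimum at the reactant end of the path, with H9-C3 at 1.15 Å (bond order 0.77), B9-H9 at 1.70 Å (0.13). At 77% of that stretch the path is not yet at its end: the energy there lies 30.4 kcal/mol above the minimum at the product end of the path. The step has a -46.0 kcal/mol reaction energy in electronic energy between the minima at the two ends of the path at B3LYP-D3(BJ)/def2-SVP in the gas phase.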